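`C=C[N:5]=[N+:2]=[N-:8].CC(=O)OCC[C:6]#[CH:1]>>C=C[n:5]1[n:2][n:8][c:6](CCOC(C)=O)[cH:1]1`

`C=C[N:5]=[N+:2]=[N-:8].c1cc(C[C:6]#[CH:1])co1>>C=C[n:5]1[n:2][n:8][c:6](Cc2ccoc2)[cH:1]1`

The two reactions shown share their class: either one, taken from left to right as drawn, is a 1,3-dipolar cycloaddition of an azide to an alkyne.

Both left-hand sides hold the same azide, a vinyl group on the nitrogen chain N5, N2, N8, and each pairs it with a terminal alkyne whose end carbon is C1 and whose inner carbon is C6. That alkyne is `CC(=O)OCC[C:6]#[CH:1]` in the acetoxymethyl member and `c1cc(C[C:6]#[CH:1])co1` in the 3-furyl member. Each right-hand side is a single molecule, `C=C[n:5]1[n:2][n:8][c:6](CCOC(C)=O)[cH:1]1` for the acetoxymethyl member and `C=C[n:5]1[n:2][n:8][c:6](Cc2ccoc2)[cH:1]1` for the 3-furyl member. Its new ring is a triazole of five atoms, three of them nitrogen and two carbon. N5-C1 and N8-C6 are the two new bonds, the same in both reactions. The triple bond C1-C6 is gone, and C1 and C6 are now neighbours in the ring; N2 and N8, drawn doubly bonded in the azide, are ring neighbours too. C6 bears a methylene on both sides of each reaction. The changed group stands on that methylene: the acetoxymethyl group, a second methylene carrying the oxygen of an acetate ester, or the 3-furyl group, a furan ring attached through a carbon not adjacent to its oxygen. Either group therefore lies further off from C6, one atom removed, on the left-hand and right-hand sides alike.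

Both reaction energies are defined alike: the difference between the separate, relaxed molecules of the two sides, with the left-hand side subtracted; which member has the lower, that is the more negative, reaction energy is said only for differences above 1.0 kcal/mol; gas phase and electronic energy are common to the four reaction energies; the same structures, those optimised at B3LYP-D3(BJ)/def2-SVP, are used at both levels.

Taken at B3LYP-D3(BJ)/def2-SVP, the reaction energy is -73.3 kcal/mol in the acetoxymethyl member's case and -73.8 kcal/mol in the 3-furyl member's; with a difference of 0.5 kcal/mol no lower member is named.

At B3LYP-D3(BJ)/def2-TZVP the acetoxymethyl member shows a reaction energy of -64.9 kcal/mol, the 3-furyl member one of -66.6 kcal/mol: a difference of 1.7 kcal/mol, and the 3-furyl member lies lower.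

The difference, the 3-furyl member's reaction energy less the acetoxymethyl member's, is itself a reaction energy: that of a formal exchange, the 3-furyl member's reaction run forwards and the acetoxymethyl member's run backwards.

As the level changes, the acetoxymethyl member's reaction energy shifts by +8.4 kcal/mol, the 3-furyl member's by +7.2 kcal/mol; the difference between the two changes by 1.2 kcal/mol, from -0.5 kcal/mol to -1.7 kcal/mol.

For 420 counted pairs from 327 reactions of the class, signs aside, the median is 8.3 kcal/mol for a reaction energy's shift and 0.5 kcal/mol for a difference's change, and 0.9 kcal/mol bounds the change in eight pairs out of ten; for the 264 pairs that can be ranked at B3LYP-D3(BJ)/def2-SVP, the ranking at B3LYP-D3(BJ)/def2-TZVP is the same in 236, reversed in none and too close to call in 28; this pair is one of the pairs counted for the class.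

Looking ahead to the next pair of this class, take the difference at B3LYP-D3(BJ)/def2-TZVP to be its value at B3LYP-D3(BJ)/def2-SVP: within 0.9 kcal/mol of that value eight times out of ten; in 236 of the 264 ranked pairs the lower member stays the same; one reaction energy alone shifts by 8.3 kcal/mol in the median, at least double the 0.5 kcal/mol of a difference; the counts compare one setting with the other and give no verdict on either level.

The rule, applied to this pair, misses by 1.2 kcal/mol, outside the 0.9 kcal/mol allowed; no ranking can be given at B3LYP-D3(BJ)/def2-SVP; at B3LYP-D3(BJ)/def2-TZVP the 3-furyl member is the lower.

How often such an estimate holds was counted on some computed cases of the class; for further cases it may hold less often.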